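`C[C:7](=[S:8])[O:3][c:6]1ccccc1Oc1ccccc1>>C[C:7]([S:8][c:6]1ccccc1Oc1ccccc1)=[O:3]`

`COCc1cccc[c:6]1[O:3][C:7](C)=[S:8]>>COCc1cccc[c:6]1[S:8][C:7](C)=[O:3]`

Taken from left to right as drawn, each of the two reactions is a 1,3 shift of an aryl group from oxygen to sulfur in O-aryl thiono compounds.

One group differs between the two structures: a phenoxy group in the phenoxy member, a methoxymethyl group in the methoxymethyl member. In the phenoxy member, an oxygen bonded to the aryl ring carries a phenyl ring; careful, that oxygen has no label and is not O3. In the methoxymethyl member, a methylene bonded to the aryl ring carries a methoxy group. Left-hand side, both members: C7 bears a methyl group, is double-bonded to S8 and single-bonded to O3, and O3 joins C7 to the ring carbon C6. Right-hand side, both members: C7 is double-bonded to O3 and single-bonded to S8, and S8 joins C7 to C6. The right-hand side has a new bond, C6-S8, and C6-O3 is gone. C7-S8 drops to a single bond. O3-C7 rises to a double bond. Now the position of the changed group: on both sides of both reactions it sits on the ring carbon next to C6. That puts it on none of the atoms C6, O3, C7 and S8, and one ring bond away from C6.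

A reaction energy is, for both members, the difference between the reactant and the product, each at its lowest located minimum, left-hand side subtracted from right-hand side; structures are not part of the comparison: reactants and products are the gas-phase ones in both media; reaction energies are ranked with their signs, the more negative being the lower, and not ranked at 1.0 kcal/mol or less apart; the reaction energies compared are electronic ones, from the single level B3LYP-D3(BJ)/def2-SVP.

In the gas phase the phenoxy member shows a reaction energy of -11.9 kcal/mol, the methoxymethyl member one of -10.2 kcal/mol; the phenoxy member's reaction energy is the lower of the two, by 1.7 kcal/mol.

The phenoxy member has a reaction energy of -12.2 kcal/mol in a conductor-like polarizable continuum model of toluene, the methoxymethyl member one of -10.6 kcal/mol; the phenoxy member's reaction energy is the lower of the two, by 1.6 kcal/mol.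

The methoxymethyl member's reaction energy less the phenoxy member's equals the energy of an exchange on paper, in which the methoxymethyl member's reaction runs forwards and the phenoxy member's backwards.

Putting the conductor-like model of toluene in place of the gas phase shifts the phenoxy member's reaction energy by -0.3 kcal/mol and the methoxymethyl member's by -0.4 kcal/mol; that takes the difference from +1.7 kcal/mol to +1.6 kcal/mol: a change of 0.1 kcal/mol.

For 160 counted pairs from 145 reactions of the class, 0.1 kcal/mol is the median size of a difference's change, 0.3 kcal/mol that of a reaction energy's shift; in eight pairs out of ten the change is 0.3 kcal/mol or less; a lower member is named in the gas phase in 60 pairs; in the conductor-like model of toluene that member stays lower in 53, gives way in none, and the call is too close in 7; this pair is one of the pairs counted for the class.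

In the case of one more pair from this class, the difference in the gas phase is kept as the estimate in the conductor-like model of toluene, with 0.3 kcal/mol either way covering eight cases out of ten; the lower member stays the lower in 53 of 60 pairs that can be ranked; for a single reaction energy the median shift is 0.3 kcal/mol: at least twice a difference's 0.1 kcal/mol; agreement between the two settings is counted; the accuracy of the continuum model is a separate matter.

Carried over unchanged, this pair's difference would be off by 0.1 kcal/mol, within the 0.3 kcal/mol allowed; the phenoxy member stays the lower member, in the gas phase and in the conductor-like model of toluene.

How often such an estimate holds was counted on some computed cases of the class; for further cases it may hold less often.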